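Here is the reaction as drawn, and I want you to read the groups off it with me: `C1CC1[N+:8](=[CH2:9])[O-:2].COB(OC)[C:6]#[CH:1]>>COB(OC)[C:6]1=[CH:1][CH2:9][N:8](C2CC2)[O:2]1`. Start on the left, with the nitrone. N8 carries a formal positive charge and a cyclopropyl ring, a three-membered ring of carbon atoms joined to the nitrogen through one of its carbons. O2 is bonded to N8 and carries a formal negative charge. C9, joined to N8 by a double bond, is a bare methylene end with two hydrogens and no other group on it. Now the alkyne. C6 and C1 share a triple bond. C1 is the terminal carbon and holds one hydrogen; C6 holds a boron atom, and that boron bears two methoxy groups.

The step drawn here, read from left to right, is a 1,3-dipolar cycloaddition of a nitrone to an alkyne.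

Read across to the right and you can see what has to happen. Two bonds form, C9-C1 and O2-C6, and they close a ring of five atoms: C6, C1, C9, N8 and O2. Note the pairing as drawn: the methylene end joins the terminal carbon, and the oxygen joins the carbon with the boron group. C9-N8 drops to a single bond. C1-C6, triple on the left, is a double bond on the right. The cyclopropyl ring stays on N8. That leaves you with some open questions, and we will take each one when the path reaches it.

The setting, unless another is named: electronic energy, B3LYP-D3(BJ)/def2-SVP, the gas phase, with a barrier measured from the complex of the two partners. Bond orders are Wiberg bond orders in the IAO basis.

Now walk along the path from the reactant end, with your eye on the pair C9 and C1 and the pair O2 and C6. 24% of the way along the stretch of the path in which the bonds change, the electronic energy at B3LYP-D3(BJ)/def2-SVP in the gas phase lies 11.8 kcal/mol above the complex of the two partners; C9-C1 measures 2.12 Å (bond order 0.32), O2-C6 measures 2.47 Å (0.15).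

Where does the transition state lie? The transition state comes at 32% of the stretch of the path in which the bonds change.

How high does it stand? The calculation finds a barrier of 12.7 kcal/mol in electronic energy above the complex of the two partners at B3LYP-D3(BJ)/def2-SVP in the gas phase. Beside it stands a barrier of 17.5 kcal/mol in electronic energy above the complex of the two partners at ωB97M-V/def2-TZVP//B3LYP-D3(BJ)/def2-SVP in the gas phase.

How far have the bond changes come at that point? Judged by how far the bond changes have come at the transition state, 32% on average (under 40% early, over 60% late), the transition state is early; the per cent of the stretch says where it lies on the way, which is another measure. The path runs in one stage.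

And do C9-C1 and O2-C6 change together or one after the other? Along the path C9-C1 changes before O2-C6.

Which of the two has come further at the transition state? At the transition state, C9-C1 is further along than O2-C6.

At what point has each of them made half of its change? C9-C1 has made half of its change by 34% of the stretch of the path in which the bonds change, and O2-C6 has made half of its change by 67% of that stretch.

Now go back to the same two bonds, C9-C1 and O2-C6, with C6 still holding its boron group. 98% of the way along the stretch of the path in which the bonds change, the electronic energy at B3LYP-D3(BJ)/def2-SVP in the gas phase lies 18.2 kcal/mol below the complex of the two partners; C9-C1 measures 1.53 Å (bond order 0.99), O2-C6 measures 1.45 Å (0.94). At 98% of that stretch the path is not yet at its end: the energy there lies 13.6 kcal/mol above the minimum at the product end of the path. For the step as a whole, the calculation gives a reaction energy of -31.8 kcal/mol in electronic energy between the minima at the two ends of the path at B3LYP-D3(BJ)/def2-SVP in the gas phase.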